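Here is today's step, class: `C1CN(C(/[CH:4]=[CH:5]/C=C\CCCCC)=O)CCC1.C1[CH:6]=[CH:7][CH:1]=[CH:3]1.c1(cc(cc(NC(NC2CCCCC2)=S)c1)C(F)(F)F)C(F)(F)F>>O=C(N1CCCCC1)[C@H:4]1[C@@H:5]([C@H:6]2[CH:7]=[CH:1][C@@H:3]1C2)/C=C\CCCCC.C(F)(c1cc(NC(NC2CCCCC2)=S)cc(c1)C(F)(F)F)(F)F`. On seeing it, what comes to mind? The forecaster pictured the cyclopentadiene bonding through C3 and C6 to the C4-C5 double bond of the substrate in one concerted act. Read left to right, the step is a Diels-Alder reaction of an unsaturated carbonyl compound with a thiourea beside it. Read the drawing with me: C5-C6 and C4-C3 form, C7-C1 turns into a double bond, the C4-C5, C6-C7 and C1-C3 double bonds become single, and the aryl cyclohexyl thiourea stands unchanged on both sides. The forecaster had the drawings, the bonds that change, the method and what was asked, and no number.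

How hard should this step be? The forecaster judged the amide a poor acceptor because the piperidine nitrogen would donate strongly into the carbonyl. It reasoned that the conjugated alkenyl substituent and the double substitution would deactivate the dienophile further. The thiourea should sit on the carbonyl oxygen and withdraw electron density, but the forecaster thought this would offset only part of the weakness. The forecaster concluded that the barrier would stand above that of an activated dienophile and below that of an unactivated alkene.

And what of the two forming bonds? The forecaster argued that the carbonyl would put the largest acceptor coefficient on the beta carbon, C5. It reasoned that C5-C6 should be the shorter forming bond at the saddle point and C4-C3 the longer. The thiourea on the carbonyl should amplify this effect. The alkenyl group on C5 and the amide at C4 should hinder approach, so the forecaster expected a clear difference between the two distances that would stay short of extreme.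

Now to the calculation. Structures and energies were obtained with the neural network potential OrbMol v2. The potential was fitted to ωB97M-V/def2-TZVPD. A small network taught on like steps at the potential's target DFT level corrected both geometries and energies. Counting starts at the minimum on the reactant side, in gas-phase electronic energy; at the start of the path the molecules form one complex.

How large is the barrier? The calculation finds a barrier of 21.2 kcal/mol. The blind forecast of 18.0 kcal/mol for the barrier lies 3.2 kcal/mol under the calculated value. The start is one located arrangement of the partners, in one conformer, which need not be the lowest.

And the overall energy of the step? Next comes a reaction energy of -16.4 kcal/mol between the two end minima, the products staying together as one complex. For a yardstick on the new bonds, the product has C5-C6 at 1.57 Å at the path's product end and C4-C3 measuring 1.57 Å in the path's last minimum.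

Now turn to the transition state. How far have the bonds changed in that picture? Bond orders are Wiberg values, by GFN2-xTB. For the two forming bonds, the saddle point shows a C5-C6 bond order of 0.37 in the transition state and a C4-C3 bond order of 0.29. The C5-C4 bond of the substrate has a C5-C4 bond order of 1.40. Inside the cyclopentadiene unit, the same picture has a C6-C7 bond order of 1.43, a C7-C1 bond order of 1.41 and a C1-C3 bond order of 1.47.

What about the distances? The optimised saddle point shows C5-C6 measuring 2.11 Å. The guess of 2.10 Å for C5-C6 is 0.01 Å shorter than the calculated value. Its partner bond comes out with C4-C3 of length 2.27 Å in the transition structure. The forecast of 2.45 Å for C4-C3 is 0.18 Å longer than the calculated value. The drawing leaves out a hydrogen bond from a hydrogen on nitrogen of the aryl cyclohexyl thiourea to a carbonyl oxygen, present at all three points. Not drawn is a hydrogen bond at all three points, from another hydrogen on nitrogen of the aryl cyclohexyl thiourea to a carbonyl oxygen. The carbonyl group on the alkene lies under the diene (endo), and the other approach is not told here.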